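Notes to self on `CCOC(=O)[N-:9]/[N+:8](C)=[N:5]/C.[CH:4]#[CH:7]>>CCOC(=O)[N:9]1[N:8](C)[N:5](C)[CH:4]=[CH:7]1`.

On seeing these structures, the forecaster thought of a three-nitrogen dipole closing onto acetylene in one step.

As drawn, from left to right, this step is a 1,3-dipolar cycloaddition of an azimine to an alkyne. Partner A is `CCOC(=O)[N-:9]/[N+:8](C)=[N:5]/C`, which bears N5, N8 and N9, and partner B is `[CH:4]#[CH:7]`, which bears C4 and C7.

Reading the drawing before anything else: N9 carries the formal negative charge and the ester group, N8 carries the formal positive charge and a methyl group, and N5 carries a methyl group. Two bonds form, N5-C4 and N9-C7. N5-N8 drops to a single bond. As drawn, C4-C7 is a triple bond in partner B and a double bond in the product. The product is a five-membered ring, `CCOC(=O)N1C=CN(C)N1C`.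

Then the barrier, as seen from the structures alone. The forecaster reasoned that this dipole was high in energy and reactive, and that this should push the barrier down. It thought that acetylene would work against a very low barrier because it had no substituent to polarize it. The ester group on N9 should temper the dipole somewhat. From this balance the forecaster inferred one figure for the barrier above the complex of the two partners.

Next, the two new bonds at the transition state. With a symmetric alkyne, any unevenness between them should come from the dipole. The forecaster reasoned that N5 would be the more nucleophilic end because it bore only a methyl group. It expected N5-C4 to be further along at the transition state. N9-C7 should lag because the lone pair of N9 would be shared with the carbonyl. The forecaster expected the N9-C7 distance to exceed the N5-C4 distance by a clear margin. The forecaster judged that a reactive dipole with a moderately exothermic ring closure would give a central transition state.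

Now the calculation. Conventions to keep in mind for everything below: barriers are counted from the complex of the two partners; unless something else is named they are given in electronic energy, in the gas phase, at ωB97M-V/def2-TZVP//B3LYP-D3(BJ)/def2-SVP.

The path runs in one stage, through a saddle point with a single imaginary frequency of 378i cm-1.

What does reaching that saddle point cost each molecule? The electronic distortion energy of partner A at B3LYP-D3(BJ)/def2-SVP in the gas phase, 8.1 kcal/mol, and that of partner B, 7.7 kcal/mol, are about the same. Against those costs stands an electronic interaction energy of -9.5 kcal/mol between the two distorted partners at the transition state at B3LYP-D3(BJ)/def2-SVP in the gas phase.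

Next, the continuum media, for the record. Going from the gas phase to the SMD (solvation model based on density) continuum model of toluene at B3LYP-D3(BJ)/def2-SVP, in electronic energy, raises the barrier, counted from the separated molecules, by 1.2 kcal/mol. Going from the gas phase to the SMD (solvation model based on density) continuum model of acetonitrile at B3LYP-D3(BJ)/def2-SVP, in electronic energy, raises the barrier, counted from the separated molecules, by 3.9 kcal/mol.

Now the height itself. On the geometries optimised at B3LYP-D3(BJ)/def2-SVP, the saddle point's and those of the minima on both sides, the barrier in electronic energy above the complex of the two partners in the gas phase comes to 13.7 kcal/mol at B3LYP-D3(BJ)/def2-SVP, 13.3 kcal/mol at B3LYP-D3(BJ)/6-31G(d), 16.6 kcal/mol at B3LYP-D3(BJ)/def2-TZVP, 14.7 kcal/mol at PBE0-D3(BJ)/def2-TZVP and 18.5 kcal/mol at ωB97M-V/def2-TZVP. The blind forecast of 13.0 kcal/mol for the barrier in electronic energy above the complex of the two partners at ωB97M-V/def2-TZVP//B3LYP-D3(BJ)/def2-SVP in the gas phase was 5.5 kcal/mol too low.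

On to the geometry, one bond at a time. The optimised saddle point has an N5-C4 distance of 2.17 Å at the transition state. The forecast of 2.15 Å for N5-C4 was 0.02 Å too short, which counts as a hit.

On the other side of the ring-to-be, the same structure has an N9-C7 distance of 2.11 Å. The forecast of 2.35 Å for N9-C7 was 0.24 Å too long. The guess that N9-C7 would be clearly longer than N5-C4 does not hold: it is slightly shorter.

For scale, the closed ring has an N5-C4 distance of 1.40 Å at the product end of the path and an N9-C7 distance of 1.43 Å. The step as a whole carries a reaction energy in electronic energy between the minima at the two ends of the path at ωB97M-V/def2-TZVP//B3LYP-D3(BJ)/def2-SVP in the gas phase that comes to -51.1 kcal/mol.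

How far along is all this at the saddle point? The bond orders are of Wiberg's kind, in the IAO basis and the charges are IAO charges, at B3LYP-D3(BJ)/def2-SVP. The new bonds carry a bond order of 0.33 for N5-C4 at the transition state and a bond order of 0.32 for N9-C7. The two old bonds stand at a bond order of 1.37 for N5-N8 and a bond order of 2.55 for C4-C7.

The motion across the saddle point divides like this: N5-C4 makes up 54% of the stretching of the two forming bonds in the imaginary mode, and N9-C7 makes up 46% of the stretching of the two forming bonds in the imaginary mode.

Progress, bond by bond: N5-C4 has made 29% of its change in bond order at the transition state, and N9-C7 has made 31% of its change in bond order. N9-C7 and N5-C4 are about equally far along at the transition state, with a synchronicity of 0.98 at the transition state. The two forming bonds have made 30% of their change in bond order on average at the transition state. The blind forecast that the transition state would be central does not hold: this is an early transition state.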